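Question: which bonds change in this step, and what does its barrier come to in two kinds of calculation? In the drawn reaction `C[C:7](C)=[CH:5]N.N[CH:8]=[O:6]>>C[C:7]1(C)[O:6][C@H:8](N)[C@@H:5]1N`, two methyl groups sit on C7, an amino group and a hydrogen on C5, and an amino group and a hydrogen on C8. The steps of one class all share one pattern of changing bonds between the same elements; in this step a carbon-carbon bond forms, a carbon-oxygen bond forms, a carbon-carbon double bond becomes a single bond and a carbon-oxygen double bond becomes a single bond; the members are steps that start from two molecules, taken from a public data set and computed anew. In the steps of one class the same bonds change and the same ones share an atom; the members have at most 10 non-hydrogen atoms. One reactant, `C[C:7](C)=[CH:5]N`, is an alkene whose double bond joins C7 to C5. The other, `N[CH:8]=[O:6]`, is formamide, whose C8 carries a double bond to O6. Each of the four reacting atoms belongs to one of these two double bonds. Two bonds form between the molecules: C5-C8 and C7-O6. C7-C5 drops to a single bond, and C8-O6 drops to a single bond. At the saddle point the reacting atoms form a ring of four atoms. The product, `C[C:7]1(C)[O:6][C@H:8](N)[C@@H:5]1N`, is an oxetane, with a new saturated ring of one oxygen and three carbons. In it C7 bears O6 and two methyl groups, C8 bears O6, C5 and an amino group, C5 bears C8, C7 and an amino group, and O6 bears C7 and C8. C5 and C8 are stereocentres as drawn. Electronic energies in the gas phase, barriers from the separated molecules; both levels on geometries from B3LYP-D3(BJ)/def2-SVP. The barrier of this step: 56.5 kcal/mol at M06-2X/def2-TZVP; 54.4 kcal/mol at ωB97M-V/def2-TZVP; the move, -2.1 kcal/mol. Among the 193 steps of its class computed alike the median move is -1.5 kcal/mol; between -2.3 kcal/mol and -0.9 kcal/mol lie eight of ten: this step lies inside that span. The barrier at ωB97M-V/def2-TZVP of a next step computed alike is estimated by its barrier at M06-2X/def2-TZVP with the class's median added, give or take 0.8 kcal/mol: eight of ten or more of the counted steps lay inside. Left as it stands, this step's 56.5 kcal/mol at M06-2X/def2-TZVP lies 2.1 kcal/mol from its barrier at ωB97M-V/def2-TZVP; the sum with the median, 55.0 kcal/mol, is 0.6 kcal/mol off, within the allowance. This step is one of the 193 steps counted.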